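The bonds I have to make in `[CH:8]#[N+:1][CH2-:4].C[C:5]#[C:2]C1CCCC1>>C[C:5]1=[C:2](C2CCCC2)[CH:8]=[N:1][CH2:4]1` are C8-C2 and C4-C5. I read the left partner atom by atom. C8 is a terminal carbon carrying one hydrogen, and it is triple-bonded to N1. N1 holds the formal plus charge. C4 is a methylene end and holds the formal minus charge. So C8, N1 and C4 make a chain, and its two ends are the atoms that have to bond. I read the right partner next. C2 and C5 are the two alkyne carbons. C2 bears the cyclopentyl ring and C5 bears the methyl group. C2-C5 is drawn as a triple bond on the left and as a double bond on the right, and so is C8-N1. The new ring has five atoms: C5, C2, C8, N1 and C4. The drawn product carries no formal charges.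

The step drawn here, read from left to right, is a 1,3-dipolar cycloaddition of a nitrile ylide to an alkyne.

Now I fix the structures I am working with. The saddle point and the minima on both sides were optimised at B3LYP-D3(BJ)/def2-SVP, and each other level is a single point on those geometries. Three things are open. How high is the barrier? What does each other level do to that number? What does the reaction energy come to at each level? Barriers are counted from the complex of the two partners; unless something else is named they are given in electronic energy, in the gas phase, at B3LYP-D3(BJ)/def2-SVP.

I take the shifts before the barriers, one functional after another and one basis set after another. Opening the round, in electronic energy in the gas phase, the change from B3LYP-D3(BJ)/def2-SVP to B3LYP/6-31G(d)//B3LYP-D3(BJ)/def2-SVP raises the barrier, counted from the complex of the two partners, by 1.1 kcal/mol. Next comes a second basis set under the same name, and in electronic energy in the gas phase, the change from B3LYP-D3(BJ)/def2-SVP to B3LYP/def2-SVP//B3LYP-D3(BJ)/def2-SVP raises the barrier, counted from the complex of the two partners, by 2.2 kcal/mol. What does a new name do? Taking the first of its two basis sets, in electronic energy in the gas phase, the change from B3LYP-D3(BJ)/def2-SVP to M06-2X/6-311+G(d,p)//B3LYP-D3(BJ)/def2-SVP moves the barrier, counted from the complex of the two partners, by 0.9 kcal/mol, which counts as about the same. Keeping that name, in electronic energy in the gas phase, the change from B3LYP-D3(BJ)/def2-SVP to M06-2X/6-31G(d)//B3LYP-D3(BJ)/def2-SVP moves the barrier, counted from the complex of the two partners, by 0.1 kcal/mol, which counts as about the same. One name remains, and in electronic energy in the gas phase, the change from B3LYP-D3(BJ)/def2-SVP to PBE0-D3(BJ)/def2-TZVP//B3LYP-D3(BJ)/def2-SVP moves the barrier, counted from the complex of the two partners, by 0.7 kcal/mol, which counts as about the same.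

I turn to the barriers themselves, in the same order of levels. With the saddle point and the minima on both sides kept as optimised at B3LYP-D3(BJ)/def2-SVP, the barrier in electronic energy above the complex of the two partners in the gas phase comes to 15.0 kcal/mol at B3LYP-D3(BJ)/def2-SVP, 16.1 kcal/mol at B3LYP/6-31G(d), 17.2 kcal/mol at B3LYP/def2-SVP, 15.9 kcal/mol at M06-2X/6-311+G(d,p), 15.1 kcal/mol at M06-2X/6-31G(d) and 14.3 kcal/mol at PBE0-D3(BJ)/def2-TZVP.

That leaves the two ends of the path, the complex of the open chain and the alkyne on one side and the closed ring on the other. I start from a reaction energy between the minima at the two ends of the path, in electronic energy at B3LYP-D3(BJ)/def2-SVP in the gas phase that comes to -82.5 kcal/mol. Then I set down a reaction energy between the minima at the two ends of the path, in electronic energy at B3LYP/6-31G(d)//B3LYP-D3(BJ)/def2-SVP in the gas phase that comes to -82.3 kcal/mol. Beside it stands a reaction energy between the minima at the two ends of the path, in electronic energy at B3LYP/def2-SVP//B3LYP-D3(BJ)/def2-SVP in the gas phase that comes to -79.1 kcal/mol. The next entry is a reaction energy between the minima at the two ends of the path, in electronic energy at M06-2X/6-311+G(d,p)//B3LYP-D3(BJ)/def2-SVP in the gas phase that comes to -84.1 kcal/mol. Then comes a reaction energy between the minima at the two ends of the path, in electronic energy at M06-2X/6-31G(d)//B3LYP-D3(BJ)/def2-SVP in the gas phase that comes to -89.3 kcal/mol. The round closes with a reaction energy between the minima at the two ends of the path, in electronic energy at PBE0-D3(BJ)/def2-TZVP//B3LYP-D3(BJ)/def2-SVP in the gas phase that comes to -90.1 kcal/mol.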